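Here is the step on the board: `[CH2:3]1[NH:6]C(N(C1=O)C[C@H](COc1ccccc1)O)=O.[O:8][N:4]1C(=O)c2ccccc2C1=O>>c1ccccc1OC[C@H](O)CN1C(=O)[CH:3][NH:6]C1=O.[OH:8][N:4]1C(=O)c2c(cccc2)C1=O`. The forecaster thought at once of the electrophilic oxygen radical of the phthalimide oxyl, which should take H3 from C3 of the substrate. As drawn, the step is a hydrogen atom transfer to the phthalimide N-oxyl radical. The forecaster was shown the structures, the bonds that change, the method and what was asked, and no number.

What did it make of C3? The forecaster reasoned that C3 stood between N6 and a carbonyl group. It expected the radical at C3 to be stabilised from two sides, with the lone pair of N6 donating and the carbonyl group accepting. That should weaken the C3-H3 bond to well below an ordinary secondary position.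

How far should that bring the barrier down? The forecaster judged that several things should limit the gain. It expected the stabilisation at C3 to develop only partly at the saddle point. It thought the carbonyl group would make the bond a poor polar match for an electrophilic oxyl, but that the lone pair of N6 would offset this. It expected some of the binding between the partners to be lost at the saddle point. The forecaster concluded with one figure for the barrier.

And the geometry of the transition state? The forecaster pictured the hydrogen close to the centre, with near-equal distances to C3 and O8. It expected H3-O8 to be slightly the shorter of the two, because an oxygen-hydrogen bond would be intrinsically shorter.

Now you can turn to the calculation. From here on, the scale is gas-phase electronic energy, from the complex of the two partners. The origin of coordinates and energies is a neural network potential, OrbMol v2. The potential approximates ωB97M-V/def2-TZVPD. A small network taught on like steps at the potential's target DFT level adjusted the electronic energies and left the geometries unchanged.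

The step as a whole comes with an energy of reaction of 3.1 kcal/mol from one end of the path to the other, with the products still together as one complex. And how high is the climb? The calculation puts the step at a barrier of 24.4 kcal/mol. The blind guess of 14.0 kcal/mol for the barrier ended up 10.4 kcal/mol too low. A single conformer and arrangement of the partners was followed, and a lower one may exist.

What of the neighbouring bonds? At C3-N6 you find C3-N6 of length 1.45 Å at the reactant end, a C3-N6 distance of 1.40 Å in the transition structure and a C3-N6 distance of 1.36 Å at the end of the path. On the other partner you find N4-O8 measuring 1.25 Å at the reactant end of the path, an N4-O8 distance of 1.32 Å at the transition state and an N4-O8 distance of 1.37 Å at the product end.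

Now take C3-H3, the bond that breaks. The substrate side has C3-H3 of length 1.09 Å at the reactant end, and the saddle point shows C3-H3 at 1.32 Å at the saddle point. The forecast of 1.28 Å for C3-H3 lay 0.04 Å too short.

The new bond is H3-O8. The product side has H3-O8 at 0.98 Å at the path's product end, and the saddle point shows H3-O8 at 1.21 Å at the transition state. The forecast of 1.24 Å for H3-O8 turned out 0.03 Å too long. The electronic energies hold no zero-point energy, and a hydrogen moves in this step.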